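Start with the groups next to the metal in this step:

`[Rh+2:2]<-1<-2<-3<-4(<-[n:1]5ccc(cc5-c5c(ccc[cH:5]5)C)C#Cc5ccc(CCC(O)=O)cc5)([O:6]C(=[O:4])C)<-[c]5(C)[c]1([c]2(C)[c]4([c-]53C)C)C>>[Rh+2:2]<-1<-2<-3<-4<-5([c:5]6c(c(ccc6)C)-c6cc(C#Cc7ccc(cc7)CCC(O)=O)cc[n:1]65)(<-[c]5([c]1([c]2([c]3(C)[c-]54C)C)C)C)<-[O:6]=C(C)[OH:4]`

At the start Rh2 carries pentamethylcyclopentadienyl and acetate, and the pyridine nitrogen N1 sits on the metal too. The aryl ring hangs on the pyridine beside N1, with a methyl group on the far side from C5, and an alkyne leads off the pyridine to a phenyl ring bearing a propanoic acid chain. The step is a carbon-hydrogen cleavage at rhodium in which a bound carboxylate takes the hydrogen. By the drawing, Rh2-C5 and H5-O4 form, and C5-H5 breaks. At the start C5 is within reach of Rh2, a contact that is not drawn. A neural network potential named OrbMol v2 gave both energies and geometries. The system is a singly charged cation, computed without a counterion. This is a single step of the cycle, from a complex treated as already formed. Opening the carboxylate chelate comes before this step and is not in the barrier.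

The forecaster saw a note on the starting form, the drawing and the kind of step, and no number. To the forecaster the metal looked cationic and electron-rich (the latter probably a mistake, as a rhodium cation of this kind is electrophilic), and with C5 already touching Rh2 the start read as a pre-organised, weakly held arene complex, with much of the cost of opening the acetate and bringing the ring up already paid. What remained was a concerted pass of H5 to O4 with little electronic resistance, which pointed to a small barrier. The methyl group on the aryl ring was judged to press against the pyridine ring as the new five-membered metal ring flattened, lifting barrier and end energy a little, while the remote alkyne and acid chain were set aside. The strong new bonds from Rh2 to C5 and from O4 to H5 had to pay for swapping an anionic oxygen donor for a weak neutral one, which suggested a nearly balanced, mildly downhill step. At the saddle point the forecaster pictured the hydrogen roughly central between C5 and O4, with the distance from Rh2 to C5 already near its final length.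

Now the calculation. OrbMol v2 imitates ωB97M-V/def2-TZVPD, and a small network trained at that level on like steps corrected its electronic energies. Electronic energies include no zero-point energy, and a hydrogen moves in this step. Gas-phase electronic energy is meant, counted from the starting form. From there the step crosses an 8.0 kcal/mol barrier. A single starting conformer lies behind the barrier. The guess for the barrier, 9.0 kcal/mol, came out 1.0 kcal/mol too high. The second minimum sits 5.8 kcal/mol below the first, and at that end the acetate has become acetic acid, still on Rh2 through O6. For end minus start the forecast was -3.0 kcal/mol, 2.8 kcal/mol too high.

Turn next to the atoms in motion. Rh2-C5 passes from 2.61 Å in the starting form to 2.21 Å at the top of the barrier and to 2.03 Å in the final form. For Rh2-C5 in the transition state the forecast came to 2.18 Å, 0.03 Å too short. C5-H5 is 1.09 Å in the starting form and 1.36 Å at the top of the barrier. The guess for C5-H5 in the transition structure, 1.33 Å, proved 0.03 Å too short. H5-O4 goes from 1.30 Å at the top of the barrier to 0.98 Å in the final form. The angle C5-H5-O4 measures 166° at the top of the barrier, with H5 passing between C5 and O4. The acetate keeps its hold on the metal throughout: Rh2-O6 passes from 2.05 Å through 2.10 Å at the top of the barrier to 2.18 Å. At the top of the barrier the angle O6-Rh2-C5 comes to 102°. Inside the new five-membered ring, the angle N1-Rh2-C5 runs from 77° at the top of the barrier to 78° in the final form.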